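`FC(F)(F)/[CH:3]=[CH:4]/[CH:6]=[CH2:8].C=CC(=O)[CH:7]=[CH2:5]`

Start, as always, with the bonds. Two new bonds have to be made: C8-C5 forms and C3-C7 forms. Nothing breaks outright. In the diene `FC(F)(F)/[CH:3]=[CH:4]/[CH:6]=[CH2:8]`, C8-C6 drops to a single bond and C4-C3 drops to a single bond, while the bond in the middle, C6-C4, rises to a double bond. In the partner, `C=CC(=O)[CH:7]=[CH2:5]`, C5-C7 drops to a single bond. You can read where the groups sit straight from the drawing: the trifluoromethyl group stands on C3, and the carbonyl carbon is attached to C7. The second vinyl group of the ketone takes no part and is carried along unchanged. What comes out? The cyclohexene `C=CC(=O)[C@@H:7]1[CH2:5][CH2:8][CH:6]=[CH:4][C@@H:3]1C(F)(F)F`, in which C3 and C7 are neighbours and both are stereocentres.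

At the saddle point the reacting atoms form a ring of six atoms, the diene is s-cis, and the approach is endo. That saddle point, and the minima on either side of it, were optimised at B3LYP-D3(BJ)/def2-SVP in the gas phase. Every other level you are about to meet is a single point on those same structures.

Now the questions. How high is the barrier? And how far does the answer depend on the level you ask? Before any energy, the convention: energies are given in electronic energy at B3LYP-D3(BJ)/def2-SVP in the gas phase, unless something else is named, and a barrier is counted from the separated molecules.

At the level of the geometries themselves, the climb to the saddle point is a 6.4 kcal/mol barrier in electronic energy above the separated molecules at B3LYP-D3(BJ)/def2-SVP in the gas phase. On the far side the cyclohexene lies at a -45.3 kcal/mol reaction energy in electronic energy between the separate, relaxed molecules of the two sides at B3LYP-D3(BJ)/def2-SVP in the gas phase.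

Take next the level with the same basis set. The single points yield a 17.8 kcal/mol barrier in electronic energy above the separated molecules at B3LYP/def2-SVP//B3LYP-D3(BJ)/def2-SVP in the gas phase. How does that compare? Set against B3LYP-D3(BJ)/def2-SVP, B3LYP/def2-SVP//B3LYP-D3(BJ)/def2-SVP raises the barrier, counted from the separated molecules, by 11.4 kcal/mol, both in electronic energy in the gas phase. For the reaction as a whole you get a -35.5 kcal/mol reaction energy in electronic energy between the separate, relaxed molecules of the two sides at B3LYP/def2-SVP//B3LYP-D3(BJ)/def2-SVP in the gas phase.

Then change the basis set. You now find a 17.5 kcal/mol barrier in electronic energy above the separated molecules at B3LYP/6-31G(d)//B3LYP-D3(BJ)/def2-SVP in the gas phase. Again you ask for the difference, and set against B3LYP-D3(BJ)/def2-SVP, B3LYP/6-31G(d)//B3LYP-D3(BJ)/def2-SVP raises the barrier, counted from the separated molecules, by 11.1 kcal/mol, both in electronic energy in the gas phase.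

Two levels remain. With the next one the saddle point stands at an 11.3 kcal/mol barrier in electronic energy above the separated molecules at M06-2X/6-311+G(d,p)//B3LYP-D3(BJ)/def2-SVP in the gas phase, and the product side gives a -46.3 kcal/mol reaction energy in electronic energy between the separate, relaxed molecules of the two sides at M06-2X/6-311+G(d,p)//B3LYP-D3(BJ)/def2-SVP in the gas phase. As for the difference, set against B3LYP-D3(BJ)/def2-SVP, M06-2X/6-311+G(d,p)//B3LYP-D3(BJ)/def2-SVP raises the barrier, counted from the separated molecules, by 4.9 kcal/mol, both in electronic energy in the gas phase.

And the final level? Here you read a 15.4 kcal/mol barrier in electronic energy above the separated molecules at ωB97X-D/def2-TZVP//B3LYP-D3(BJ)/def2-SVP in the gas phase. As for the distance from where you began, set against B3LYP-D3(BJ)/def2-SVP, ωB97X-D/def2-TZVP//B3LYP-D3(BJ)/def2-SVP raises the barrier, counted from the separated molecules, by 9.0 kcal/mol, both in electronic energy in the gas phase.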